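In the ketone `CCOC(=O)[C:6]1=[CH:1][C@@H:9](C)[C:5](=[O:7])[CH2:4]1`, the carbonyl carbon C5 carries O7 and has two neighbours: C4, a methylene carbon, and C9, which bears a methyl group. C9 is bonded to C1, which carries one hydrogen and is double-bonded to C6. C6 bears the ethyl ester group and is bonded to C4. The drawn molecule is a five-membered ring.

What happens to these atoms? The step as drawn is `CCOC(=O)[C:6]1=[CH:1][C@@H:9](C)[C:5](=[O:7])[CH2:4]1>>CCOC(=O)[C:6](/[CH:1]=[CH:9]\C)=[CH2:4].[C-:5]#[O+:7]`. As drawn, from left to right, this step is a cheletropic loss of carbon monoxide from a cyclic ketone to a diene.

Which bonds change? Two bonds break, C9-C5 and C4-C5. C9-C1 rises to a double bond, C6-C4 rises to a double bond, C5-O7 rises to a triple bond, and C1-C6 drops to a single bond. C5 and O7 leave as carbon monoxide.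

How high is the saddle point of this step, and which of several possible numbers deserves the name of the barrier? One saddle point can be quoted in more than one kind of energy, so the convention has to be settled at the outset. What follows is electronic energy at ωB97M-V/def2-TZVP on geometries from B3LYP-D3(BJ)/def2-SVP in the gas phase wherever nothing else is named, with each barrier counted from the reactant at its lowest located minimum. The calculation finds a 58.3 kcal/mol barrier in electronic energy above the reactant at its lowest located minimum at ωB97M-V/def2-TZVP//B3LYP-D3(BJ)/def2-SVP in the gas phase for this step.

What does the zero-point term do to that number? The step stands at a 55.9 kcal/mol barrier in electronic energy with zero-point energy above the reactant at its lowest located minimum at ωB97M-V/def2-TZVP//B3LYP-D3(BJ)/def2-SVP in the gas phase.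

And once thermal energy and the pressure term are included? The climb comes out as a 56.3 kcal/mol barrier in enthalpy above the reactant at its lowest located minimum at ωB97M-V/def2-TZVP//B3LYP-D3(BJ)/def2-SVP in the gas phase.

What, then, is the quantity that enters a rate? The free energy of activation is the difference in free energy between the saddle point and the starting minimum. For the step, the computed value is a 55.5 kcal/mol barrier in free energy (harmonic, 1 atm) above the reactant at its lowest located minimum at ωB97M-V/def2-TZVP//B3LYP-D3(BJ)/def2-SVP in the gas phase.

Does the treatment of the low vibrational modes move this value? The step now carries a 55.5 kcal/mol barrier in free energy (low modes after Grimme, 1 atm) above the reactant at its lowest located minimum at ωB97M-V/def2-TZVP//B3LYP-D3(BJ)/def2-SVP in the gas phase.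

And the standard state? The step carries a 55.5 kcal/mol barrier in free energy (harmonic, 1 M) above the reactant at its lowest located minimum at ωB97M-V/def2-TZVP//B3LYP-D3(BJ)/def2-SVP in the gas phase, and beside it stands a 55.5 kcal/mol barrier in free energy (low modes after Grimme, 1 M) above the reactant at its lowest located minimum at ωB97M-V/def2-TZVP//B3LYP-D3(BJ)/def2-SVP in the gas phase.

Where does the step lead, once the diene and carbon monoxide have formed? The calculation arrives at a reaction energy of 25.5 kcal/mol in electronic energy between the minima at the two ends of the path at ωB97M-V/def2-TZVP//B3LYP-D3(BJ)/def2-SVP in the gas phase. It also returns a reaction energy of 29.2 kcal/mol in electronic energy between the minima at the two ends of the path at B3LYP-D3(BJ)/def2-SVP in the gas phase.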